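Take the step as drawn, and you have this in front of you: `C/[N:6]=[CH:9]/[C:8](C1CCC1)=[C:7](C)[CH3:5]>>C[NH:6]/[CH:9]=[C:8](/C1CCC1)[C:7](C)=[CH2:5]`. What sits on the reacting atoms? You find a methyl group on N6, and N6 is double-bonded to C9, which bears one hydrogen. C9 is joined to C8, and C8 carries the cyclobutyl group. C8 is double-bonded to C7, and C7 carries two methyl groups. C5 is the carbon of one of those methyl groups, and H5 is one of its three hydrogens. The step drawn here, read from left to right, is a [1,5] sigmatropic shift of hydrogen from a methyl group, cis to the imine carbon and facing the lone pair of nitrogen, to the nitrogen of a 1-azadiene, giving a dienamine. Which bonds change? The H5-C5 bond breaks and the H5-N6 bond forms. C9-N6 drops to a single bond, C8-C9 rises to a double bond, C7-C8 drops to a single bond, and C5-C7 rises to a double bond. And what do the reacting atoms bear in the product, `[CH2:5]=[C:7](C)/[C:8](=[CH:9]\[NH:6]C)C1CCC1`? You now see N6 carrying the former H5, its methyl group and C9, while C5 has become a methylene end on C7. On geometries from B3LYP-D3(BJ)/def2-SVP throughout: electronic energies in the gas phase, with barriers from the reactant at its lowest located minimum. Between M06-2X/def2-TZVP and ωB97M-V/def2-TZVP this step's barrier moves by +0.8 kcal/mol: from 26.9 kcal/mol to 27.7 kcal/mol. In its class 193 steps are computed alike, median move +0.5 kcal/mol; eight of ten are found in the span from +0.2 kcal/mol to +0.8 kcal/mol: this step lies at the upper edge of that span. For a next step computed alike, put the ωB97M-V/def2-TZVP barrier at the M06-2X/def2-TZVP barrier plus the class's median, allowance 0.3 kcal/mol: in eight of ten cases or more a counted step stayed within the allowance. With no median added, this step's two barriers, 26.9 kcal/mol and 27.7 kcal/mol, are 0.8 kcal/mol apart; the class's median added gives a sum of 27.4 kcal/mol, 0.3 kcal/mol away: within the allowance. This step is itself among the 193 steps counted.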